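`COC(OC)[C@H:4]1[S:9][CH:1]=[C:8]1C`

Four bonds are in play here, S9-C4, S9-C1, C8-C4 and C1-C8, and you can read all of them off the drawing: `COC(OC)[C@H:4]1[S:9][CH:1]=[C:8]1C>>COC(OC)/[CH:4]=[C:8](\C)[CH:1]=[S:9]`. As drawn, from left to right, this step is a four-electron ring opening of a 2H-thiete.

What do you have on the left? A four-membered ring of one sulfur and three carbons, with one double bond in it. How is it joined up? S9 is bonded to C4 and to C1, C1-C8 is the double bond, and C8 is bonded to C4. What sits on these atoms? C4 carries a hydrogen and a dimethoxymethyl group and is a stereocentre, C8 carries a methyl group, and C1 carries a hydrogen.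

Now look at the right. What is gone? S9-C4 breaks, and the ring with it. What is new? S9-C1 rises to a double bond and C8-C4 rises to a double bond, while C1-C8 drops to a single bond. You now have an open chain with a thioaldehyde end, S9 and its hydrogen-bearing C1. And C4? It is an alkene carbon with its hydrogen and its dimethoxymethyl group, and the drawing puts that group on the methyl side of C8-C4, across from C1.

The comparison is of electronic energies in the gas phase; one set of geometries, optimised at B3LYP-D3(BJ)/def2-SVP, serves both levels; reaction energies are differences between the reactant and the product, each at its lowest located minimum. At M06-2X/def2-TZVP this step's reaction energy is 0.0 kcal/mol; at ωB97M-V/def2-TZVP it is 1.4 kcal/mol, a shift of +1.4 kcal/mol. In this class, with 106 steps counted, the shift has a median of +1.4 kcal/mol, eight of ten from +0.6 kcal/mol to +2.1 kcal/mol; among those counted, this step lies inside that span. Given a further step of the class, the class's rule gives that step's reaction energy at ωB97M-V/def2-TZVP as the one at M06-2X/def2-TZVP plus 1.4 kcal/mol, give or take 0.8 kcal/mol, that span's farthest reach from its median; the margin tells how well the one level can stand in for the other in this class, not how accurate either is; the margin, 0.8 kcal/mol, is more than half of the median's 1.4 kcal/mol: the rule tells which way the reaction energy shifts rather than by how much. Worked on this step, 0.0 kcal/mol plus 1.4 kcal/mol makes 1.4 kcal/mol: the value at ωB97M-V/def2-TZVP, to the tenth; taken over unchanged, the value at M06-2X/def2-TZVP would lie 1.4 kcal/mol from the one at ωB97M-V/def2-TZVP.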